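`C=[C:2]1[O:3][CH2:8][C@@H:6]1C`

Which bonds have to be broken, and which have to gain order, among C2, O3, C6 and C8 in `C=[C:2]1[O:3][CH2:8][C@@H:6]1C>>C=[C:2]=[CH:6]C.[O:3]=[CH2:8]`? The steps of one class all share one pattern of changing bonds between the same elements; in this step a carbon-carbon bond breaks, a carbon-oxygen bond breaks, a carbon-carbon single bond becomes a double bond and a carbon-oxygen single bond becomes a double bond; the members are steps that start from one molecule, taken from two public data sets and computed anew. The class takes in which changing bonds share an atom and leaves out all else in a structure; in size the members go up to 9 non-hydrogen atoms.

What is the reactant? It is a single molecule built on a four-membered ring of one oxygen and three carbons. O3 links C2 and C8, and C6 stands between C8 and C2. Outside the ring, C2 carries a methylene group on a double bond. C6 carries a methyl group and one hydrogen, and it is the one stereocentre as drawn. C8 is a ring methylene.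

Which ring bonds are lost? C6-C8 breaks and C2-O3 breaks. These two bonds lie on opposite sides of the ring and share no atom.

Which ring bonds remain and change? C6-C2 rises to a double bond. C8-O3 rises to a double bond.

What comes out? Two molecules leave the step: formaldehyde, and an allene in which C2 bears two double bonds, one to its methylene carbon and one to C6.

What do the reacting atoms form at the saddle point? C2, O3, C8 and C6 form a ring of four atoms there.

The two barriers told here count from the minimum at the reactant end of the path; in this class one molecule passes through the saddle point; all at B3LYP-D3(BJ)/def2-SVP in the gas phase, the geometries and harmonic frequencies too. To the electronic barrier is added the change in zero-point energy, the energy that a molecule's vibrations keep even at absolute zero. This step's barrier goes from 79.1 kcal/mol in electronic energy to 74.4 kcal/mol with zero-point energy: by -4.7 kcal/mol. In the 90 steps counted for this class the median correction is -3.1 kcal/mol, four in five from -4.0 kcal/mol to -2.4 kcal/mol; this step's correction lies under that range. The rule to carry over: electronic barrier less 3.1 kcal/mol gives the barrier with zero-point energy, within 0.9 kcal/mol for at least four in five counted steps. For this step the median correction gives 76.0 kcal/mol, the computed barrier 74.4 kcal/mol: a gap of 1.6 kcal/mol, outside the margin.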